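How high is the barrier of this step, and how far have its bonds come at the transition state?

Let us begin with what the forecaster had in hand. It saw the drawn reaction, the bonds that change, the level and the medium, and it saw no number of the calculation. Here is the reaction: `C[C@@:5](c1cc(F)cc(F)c1)([CH2:3][CH:9]=[CH2:4])[CH:2]=[CH2:1]>>C/[C:5](c1cc(F)cc(F)c1)=[CH:2]/[CH2:1][CH2:4][CH:9]=[CH2:3]`. C5 carries a methyl group and a difluorophenyl ring, and it is joined to C2 of a vinyl group and to C3 of an allyl chain. Read from left to right, C3-C5 breaks and C4-C1 forms. C4-C9 drops to a single bond and C9-C3 rises to a double bond. In the same way, C2-C1 drops to a single bond and C5-C2 rises to a double bond. The step drawn here, read from left to right, is a Cope rearrangement. The reacting atoms form a ring of six atoms, and the transition state is a boat.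

Now follow the forecaster's reasoning. The forecaster judged C3-C5 to be a weak bond at a quaternary carbon. It reasoned that C5 would end up as an alkene carbon conjugated with the difluorophenyl ring. It expected the step to release a good deal of energy for that reason. The forecaster concluded that the transition state would be early. One would expect C3-C5 to be stretched only somewhat at that point. One would expect C4-C1 to be a long contact there. It thought that the ring on C5 should stabilize radical character there. The forecaster assumed that the boat would cost extra energy. It expected the quaternary carbon and the aryl ring to lower the barrier all the same.

Now we can turn to the calculation, and energies come first. Unless the sentence names something else, read every energy as electronic energy at ωB97X-D/def2-TZVP on geometries from B3LYP-D3(BJ)/def2-SVP in the gas phase and every barrier as measured from the reactant at its lowest located minimum. Two checks on the medium belong here. At B3LYP-D3(BJ)/def2-SVP, in electronic energy, the SMD (solvation model based on density) continuum model of acetonitrile in place of the gas phase moves the barrier, counted from the reactant at its lowest located minimum, by 0.4 kcal/mol: the two values count as about the same. At B3LYP-D3(BJ)/def2-SVP, in electronic energy, the SMD (solvation model based on density) continuum model of toluene in place of the gas phase moves the barrier, counted from the reactant at its lowest located minimum, by 0.4 kcal/mol: the two values count as about the same. For the barrier itself, one set of structures, the saddle point and the minima on both sides as optimised at B3LYP-D3(BJ)/def2-SVP, gives a barrier in electronic energy above the reactant at its lowest located minimum in the gas phase of 37.6 kcal/mol at B3LYP-D3(BJ)/def2-SVP, 37.1 kcal/mol at B3LYP-D3(BJ)/6-31G(d), 44.9 kcal/mol at M06-2X/6-311+G(d,p), 47.3 kcal/mol at ωB97X-D/def2-SVP and 46.6 kcal/mol at ωB97X-D/def2-TZVP. The blind forecast of 32.0 kcal/mol for the barrier in electronic energy above the reactant at its lowest located minimum at ωB97X-D/def2-TZVP//B3LYP-D3(BJ)/def2-SVP in the gas phase proved 14.6 kcal/mol too low. The step as a whole comes with a reaction energy of -5.0 kcal/mol at ωB97X-D/def2-TZVP//B3LYP-D3(BJ)/def2-SVP in the gas phase, in electronic energy, between the reactant and the product, each at its lowest located minimum. As for the course of the path, the path runs in one stage.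

Next comes the geometry, beginning with the bond that breaks. The reactant holds a C3-C5 distance of 1.56 Å at the reactant end of the path, and the saddle point shows a C3-C5 distance of 2.31 Å at the transition state. The forecast of 2.05 Å for C3-C5 proved 0.26 Å too short. For the bond that forms, the product holds a C4-C1 distance of 1.55 Å at the product end of the path, and the saddle point shows a C4-C1 distance of 2.34 Å at the transition state. The forecast of 2.45 Å for C4-C1 proved 0.11 Å too long, which counts as a hit. Set side by side, C4-C1 at the transition state, 2.34 Å, and C3-C5, 2.31 Å, are about the same.

Lengths tell one part of the story, and bond orders tell another. The bond orders are of Wiberg's kind, in the IAO basis and the charges are IAO charges, at B3LYP-D3(BJ)/def2-SVP. The saddle point has C3-C5 with a bond order of 0.35 at the transition state and C4-C1 with a bond order of 0.32. The remaining bonds of the reacting atoms stand at C4-C9 with a bond order of 1.51 and C2-C1 with a bond order of 1.55. Beside them stand C9-C3 with a bond order of 1.47 and C5-C2 with a bond order of 1.37.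

What remains is how far each change has gone. C3-C5 has made 63% of its change in bond order. C4-C1 has made 32% of its change in bond order. At the transition state, C3-C5 is further along than C4-C1, and the structure has a synchronicity of 0.67 at the transition state. The two forming and breaking bonds have made 48% of their change in bond order on average at the transition state. The blind forecast that the transition state would be early does not hold: this is a central transition state.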